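`N[C@@H:8]1[C:1](=O)[O:5][CH2:6]1`

Take the bonds to be made and broken among C8, C1, O5 and C6 in this reaction: `N[C@@H:8]1[C:1](=O)[O:5][CH2:6]1>>N[CH:8]=[CH2:6].O=[C:1]=[O:5]`. The class of this step gathers steps that start from one molecule, drawn from two public data sets and recomputed alike, in each of which, as here, a carbon-carbon bond breaks, a carbon-oxygen bond breaks, a carbon-carbon single bond becomes a double bond and a carbon-oxygen single bond becomes a double bond. The class takes in which changing bonds share an atom and leaves out all else in a structure; in size the members go up to 9 non-hydrogen atoms.

What do you have in front of you? The reactant is a single molecule, a lactone with a four-membered ring. Follow that ring once: C1 is the carbonyl carbon and is bonded to the ring oxygen O5, O5 is bonded to the methylene carbon C6, C6 is bonded to C8, and C8 is bonded to C1. What sits on these atoms beyond the ring? C1 carries the carbonyl oxygen, C8 carries an amino group and one hydrogen and is a stereocentre, and C6 carries two hydrogens. O5 carries nothing beyond its two ring bonds.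

Which bonds are lost? C8-C1 breaks and C6-O5 breaks, two ring bonds that share no atom. What is made? No new pair of atoms is joined. C8-C6 rises to a double bond, and O5-C1 rises to a double bond. One molecule has become two: vinylamine, in which C6 is now a methylene end, and carbon dioxide, in which C1 bears two double bonds to oxygen.

Counted from the minimum at the reactant end of the path: electronic energies, gas phase, geometries from B3LYP-D3(BJ)/def2-SVP throughout. From B3LYP-D3(BJ)/def2-SVP to ωB97M-V/def2-TZVP this step's barrier goes from 41.1 kcal/mol to 45.4 kcal/mol: by +4.3 kcal/mol. For that change the class's median is +3.8 kcal/mol over 99 steps computed alike; eight of ten lie between +1.7 kcal/mol and +5.4 kcal/mol; this step lies inside that span. Take the barrier at B3LYP-D3(BJ)/def2-SVP of a next step computed alike and add the median of its class; the barrier at ωB97M-V/def2-TZVP should lie within 2.1 kcal/mol of that: in the class itself that held for eight of ten or more of the steps. With nothing added this step's barriers at B3LYP-D3(BJ)/def2-SVP and at ωB97M-V/def2-TZVP lie 4.3 kcal/mol apart; the class's median added gives a sum of 44.9 kcal/mol, 0.5 kcal/mol away: within the allowance. This step is itself among the 99 steps counted.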